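`C/[C:8](CC#N)=[S+:7]\[O-:6].C[C:3]#[C:1]Br>>C[C@@:8]1(CC#N)[S:7][O:6][C:1](Br)=[C:3]1C`

`C/[C:8](C1CC1)=[S+:7]\[O-:6].C[C:3]#[C:1]Br>>C[C@@:8]1(C2CC2)[S:7][O:6][C:1](Br)=[C:3]1C`

The two reactions drawn here belong to one class: read from left to right, each is a 1,3-dipolar cycloaddition of a sulfine (a thiocarbonyl oxide) to an alkyne.

The group on C8 is the one change: the cyanomethyl member has a methylene carrying a cyano group there, the cyclopropyl member a three-membered carbon ring joined through one of its ring carbons. Everything else is shared. In the sulfine, C8 is double-bonded to S7, which bears a formal plus charge and is joined to O6, which bears a formal minus charge; C8 also holds a methyl group. The alkyne is a propyne: C3 holds the methyl group, C1 the bromine. In both reactions two bonds form, C8-C3 and O6-C1, and no bond is drawn as breaking. C8-S7 drops to a single bond. C3-C1, triple in the alkyne, is double in the product. Note for later: the changed group sits directly on C8, an atom of the new bond C8-C3. Each product is a neutral five-membered ring of C8, S7, O6, C1 and C3, with bromine on C1, methyl on C3, and C8 a stereocentre holding methyl and the changed group.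

The two barriers have one kind of zero: the separated molecules; the numbers compared are electronic energies in the gas phase; no structure is optimised anew for either level: the geometries are those of B3LYP-D3(BJ)/def2-SVP; at 1.0 kcal/mol or less a gap counts as too close to call.

At B3LYP-D3(BJ)/def2-SVP one finds a barrier of 17.5 kcal/mol for the cyanomethyl member and of 16.4 kcal/mol for the cyclopropyl member; the gap is 1.1 kcal/mol, and the lower barrier is the cyclopropyl member's.

At B3LYP-D3(BJ)/def2-TZVP the barrier is 24.1 kcal/mol for the cyanomethyl member and 23.8 kcal/mol for the cyclopropyl member; at 0.3 kcal/mol apart the two are too close to call.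

With the change of level the cyanomethyl member's barrier moves by +6.6 kcal/mol and the cyclopropyl member's by +7.4 kcal/mol; the gap, the cyclopropyl member's barrier less the cyanomethyl member's, goes from -1.1 kcal/mol to -0.3 kcal/mol: a move of 0.8 kcal/mol.

Across 562 counted pairs of 457 reactions in this class, by size, the median move is 8.1 kcal/mol for a barrier and 0.6 kcal/mol for a gap, and eight gaps of ten move by 1.0 kcal/mol or less; of the 276 pairs whose gap is called at B3LYP-D3(BJ)/def2-SVP, the order is kept at B3LYP-D3(BJ)/def2-TZVP by 217, turned round by none and too close to call for 59; this pair is among those counted.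

Turning to a further pair of the class, what the gap is at B3LYP-D3(BJ)/def2-SVP serves as the estimate at B3LYP-D3(BJ)/def2-TZVP, and 1.0 kcal/mol is what eight of ten keep within; against a gap's 0.6 kcal/mol, a barrier's own median move is 8.1 kcal/mol: twice as much or more; what is counted is how the change of level carries through a pair, not the error of either level.

With 0.8 kcal/mol, the move of this pair's gap lies within the 1.0 kcal/mol that eight of ten keep; the pair's order, called at B3LYP-D3(BJ)/def2-SVP, comes too close to call at B3LYP-D3(BJ)/def2-TZVP.

How often such an estimate holds was counted on some computed cases of the class; for further cases it may hold less often.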